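`C[S@@:4](=O)c1cc(F)cc(F)c1.C[C:1](=[O:7])[O:8][OH:9]`

Notes to self: one saddle point, several numbers for its barrier. Start from what is drawn. S4 carries a methyl group, an oxygen and a benzene ring with two fluorine atoms, both meta to the sulfur. In the partner, C1 carries a methyl group, a doubly bonded O7 and a singly bonded O8. O8 is bonded to O9, and O9 carries H9.

Written out, the step is `C[S@@:4](=O)c1cc(F)cc(F)c1.C[C:1](=[O:7])[O:8][OH:9]>>C[S@@:4](=O)(c1cc(F)cc(F)c1)=[O:9].C[C:1]([OH:7])=[O:8]`.

As drawn, from left to right, this step is an oxidation of a sulfoxide to a sulfone by a peracid.

Now compare the two sides. S4-O9 forms and O9-O8 breaks, so O9 moves from the peracid onto sulfur. H9 changes partners too: O9-H9 breaks and H9-O7 forms. That makes two bonds forming and two breaking. On the product side as drawn, O8-C1 rises to a double bond and C1-O7 drops to a single bond. The ring, its fluorines, both methyl groups and the unlabelled oxygen on sulfur are drawn alike on both sides.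

What is still open? How high is the saddle point of this exchange? Counted from where, and in which kind of energy? If the same geometries go through other levels of theory, how far does the number move? And what happens to it with a solvent continuum added?

Every barrier below needs its convention attached. For these notes, barriers are counted from the separated molecules; unless something else is named they are given in electronic energy, in the gas phase, at ωB97M-V/def2-TZVP//B3LYP-D3(BJ)/def2-SVP.

This saddle point comes with a barrier in electronic energy above the separated molecules at ωB97M-V/def2-TZVP//B3LYP-D3(BJ)/def2-SVP in the gas phase that comes to 19.3 kcal/mol.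

Next comes the level of theory, with the structures kept as they are. Side by side, the barrier in electronic energy above the separated molecules in the gas phase, always with the saddle point and the minima on both sides as optimised at B3LYP-D3(BJ)/def2-SVP, comes to 7.0 kcal/mol at B3LYP-D3(BJ)/def2-SVP, 6.3 kcal/mol at B3LYP-D3(BJ)/6-31G(d), 11.6 kcal/mol at PBE0-D3(BJ)/def2-TZVP, 18.9 kcal/mol at ωB97X-D/def2-TZVP and 19.3 kcal/mol at ωB97M-V/def2-TZVP.

Each of these can also be read as a shift against the level that supplied the geometries. Taking them one at a time, going from B3LYP-D3(BJ)/def2-SVP to B3LYP-D3(BJ)/6-31G(d)//B3LYP-D3(BJ)/def2-SVP, in electronic energy in the gas phase, moves the barrier, counted from the separated molecules, by 0.7 kcal/mol, which counts as about the same. Next, going from B3LYP-D3(BJ)/def2-SVP to PBE0-D3(BJ)/def2-TZVP//B3LYP-D3(BJ)/def2-SVP, in electronic energy in the gas phase, raises the barrier, counted from the separated molecules, by 4.6 kcal/mol. The third shift is this: going from B3LYP-D3(BJ)/def2-SVP to ωB97X-D/def2-TZVP//B3LYP-D3(BJ)/def2-SVP, in electronic energy in the gas phase, raises the barrier, counted from the separated molecules, by 11.9 kcal/mol.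

The medium is the last thing varied in these notes, with two continuum treatments of one solvent and then a second solvent. Going from the gas phase to a conductor-like polarizable continuum model of acetonitrile at B3LYP-D3(BJ)/def2-SVP, in electronic energy, raises the barrier, counted from the separated molecules, by 2.0 kcal/mol. Then, going from the gas phase to the SMD (solvation model based on density) continuum model of acetonitrile at B3LYP-D3(BJ)/def2-SVP, in electronic energy, raises the barrier, counted from the separated molecules, by 2.9 kcal/mol. For the second solvent, going from the gas phase to the SMD (solvation model based on density) continuum model of toluene at B3LYP-D3(BJ)/def2-SVP, in electronic energy, raises the barrier, counted from the separated molecules, by 1.8 kcal/mol.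

Where does the step lead? The step has a -62.6 kcal/mol reaction energy in electronic energy between the minima at the two ends of the path at B3LYP-D3(BJ)/def2-SVP in the gas phase. The step also has a -76.8 kcal/mol reaction energy in electronic energy between the minima at the two ends of the path at ωB97M-V/def2-TZVP//B3LYP-D3(BJ)/def2-SVP in the gas phase.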